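What could the forecaster see, and what was hidden from it? It saw the two drawn structures, the epoxide `CC(=O)[C@@H:9]1[O:3][CH2:8]1` and the open product `CC(=O)[CH2:9][O+:3]=[CH-:8]`, along with the list of bonds that change. It saw no energy, no distance and no bond order from any calculation.

The drawings themselves say this. C9, O3 and C8 make up the three-membered ring, and C9 carries the acetyl group. C9-C8 breaks, which opens the ring. C8-H8 breaks and C9-H8 forms, so one hydrogen moves from one ring carbon to the other. In the product O3 bears a formal positive charge, C8 bears a formal negative charge, and the two are drawn with a double bond between them. The reacting atoms C9, C8 and H8 form a ring of three atoms at the transition state.

How did the forecaster get from there to its guesses? The forecaster reasoned that a product with separated charges would lie high above the epoxide. It reasoned that the oxygen lone pair would be the only support for the carbanionic carbon. The forecaster mistakenly thought the acetyl group would not help C9 while the ring bond weakens (an adjacent carbonyl group in fact stabilises developing negative charge or radical character), and it thought the opening of the small ring would give some energy back. The forecaster concluded that the transition state should lie close to the product in energy and in shape. From that it expected H8 to be mostly bonded to C9 already and considerably stretched away from C8.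

What has to be known first is where the atoms stand at the saddle point. The calculation gives 1.18 Å for C9-H8 and 1.60 Å for C8-H8 and 1.89 Å for C9-C8 at the transition state. For reference, the hydrogen starts from a C8-H8 distance of 1.10 Å at the reactant end of the path, and the ring bond starts from a C9-C8 distance of 1.48 Å. At the other end of its journey the hydrogen arrives at a C9-H8 distance of 1.10 Å at the product end of the path.

Distances alone do not say how much bonding is left, and for that a convention is needed: the charges are IAO charges and the bond orders are of Wiberg's kind, in the IAO basis, at B3LYP-D3(BJ)/def2-SVP. On that footing the calculation finds a bond order of 0.68 for C9-H8 at the transition state and a bond order of 0.21 for C8-H8. For the ring bond, the bond order of C9-C8 at the transition state, 0.35, is larger than that of C8-H8, 0.21. Between the two bonds to hydrogen, C8-H8 and C9-H8 are about equally far along at the transition state. For the overall position, on average the three forming and breaking bonds stand at 73% of their change in bond order at the transition state. As to the course of the change, along the path the bonds change in one stage.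

Which motion carries the molecule over the top? The saddle point has a single imaginary frequency of 466i cm-1, and in it C8-H8 makes up 84% of the stretching of the three forming and breaking bonds in the imaginary mode.

Does charge build up on the atoms involved? The calculation puts a charge of -0.10 e on C8 at the transition state, beside a charge of 0.18 e on H8.

Now the height, and with it the question of what is being counted: unless something else is named, an energy here is an electronic energy at ωB97M-V/def2-TZVP on geometries from B3LYP-D3(BJ)/def2-SVP in the gas phase, and a barrier is counted from the minimum at the reactant end of the path. How much does the answer depend on the functional? The calculation says that on this one geometry the barrier in electronic energy above the minimum at the reactant end of the path in the gas phase comes to 80.9 kcal/mol at B3LYP-D3(BJ)/def2-SVP, 80.8 kcal/mol at M06-2X/def2-TZVP and 78.9 kcal/mol at ωB97M-V/def2-TZVP. The far side of the path must be known too, and there the calculation gives a reaction energy of 48.9 kcal/mol in electronic energy between the minima at the two ends of the path at ωB97M-V/def2-TZVP//B3LYP-D3(BJ)/def2-SVP in the gas phase. At this level the transition state lies further above the product in energy than the forecaster expected.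

The guesses can now be taken one at a time. On the place of the saddle point along the path: the blind forecast that the transition state would be late holds: the saddle point is late. On the forming bond to hydrogen: the blind forecast of 1.25 Å for C9-H8 at the transition state came out 0.07 Å too long, which counts as a hit. On the breaking bond to hydrogen: the forecast of 1.45 Å for C8-H8 came out 0.15 Å too short, which counts as a hit. On the height: the blind forecast of 62.0 kcal/mol for the barrier in electronic energy above the minimum at the reactant end of the path at ωB97M-V/def2-TZVP//B3LYP-D3(BJ)/def2-SVP in the gas phase came out 16.9 kcal/mol too low.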